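`CC(C)(CC#N)[c:9]1[n:1][s:6][c:7](=O)[o:4]1`

The starting material is a five-membered ring holding one sulfur, one nitrogen, one oxygen and two carbons. One ring carbon, C7, sits between S6 and O4 and carries an oxygen outside the ring. The other ring carbon, C9, sits between O4 and N1. It carries a quaternary carbon with two methyl groups and a cyanomethyl arm, and that side chain is drawn unchanged on both sides of the arrow. Written out, the step is `CC(C)(CC#N)[c:9]1[n:1][s:6][c:7](=O)[o:4]1>>CC(C)(CC#N)[C:9]#[N+:1][S-:6].O=[C:7]=[O:4]`.

The step drawn here, read from left to right, is a loss of carbon dioxide from a 1,3,4-oxathiazol-2-one to a nitrile sulfide.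

Two bonds break as drawn, C9-O4 and S6-C7. C7-O4 rises to a double bond in the carbon dioxide that leaves. C9-N1 is drawn as a triple bond in the product, with a formal plus charge on N1 and a formal minus charge on S6. As a synthetic chemist I want one number from all this: how high is the saddle point between these two ends? The next question is how that number moves with the kind of energy quoted, and how it moves when other methods are used on the same structures.

Before any figure, the ground rules: the level is ωB97M-V/def2-TZVP//B3LYP-D3(BJ)/def2-SVP in the gas phase and the energies are given in electronic energy, unless something else is named; a barrier is counted from the reactant at its lowest located minimum. For the bare climb, the calculation gives a barrier in electronic energy above the reactant at its lowest located minimum at ωB97M-V/def2-TZVP//B3LYP-D3(BJ)/def2-SVP in the gas phase that comes to 40.4 kcal/mol.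

Now the vibrations enter the count. Zero-point energy gives a barrier in electronic energy with zero-point energy above the reactant at its lowest located minimum at ωB97M-V/def2-TZVP//B3LYP-D3(BJ)/def2-SVP in the gas phase that comes to 38.4 kcal/mol. Next comes enthalpy, with a barrier in enthalpy above the reactant at its lowest located minimum at ωB97M-V/def2-TZVP//B3LYP-D3(BJ)/def2-SVP in the gas phase that comes to 38.9 kcal/mol.

Free energy is the kind a synthetic chemist tends to ask for. Its gap between the saddle point and the starting material is the figure that enters the rate of a step at a given temperature. The harmonic treatment gives a barrier in free energy (harmonic, 1 atm) above the reactant at its lowest located minimum at ωB97M-V/def2-TZVP//B3LYP-D3(BJ)/def2-SVP in the gas phase that comes to 37.7 kcal/mol. Changing the treatment of the low modes leads to a barrier in free energy (low modes after Grimme, 1 atm) above the reactant at its lowest located minimum at ωB97M-V/def2-TZVP//B3LYP-D3(BJ)/def2-SVP in the gas phase that comes to 37.8 kcal/mol. Changing the standard state leads to a barrier in free energy (harmonic, 1 M) above the reactant at its lowest located minimum at ωB97M-V/def2-TZVP//B3LYP-D3(BJ)/def2-SVP in the gas phase that comes to 37.7 kcal/mol. With both changes in place, the step has a barrier in free energy (low modes after Grimme, 1 M) above the reactant at its lowest located minimum at ωB97M-V/def2-TZVP//B3LYP-D3(BJ)/def2-SVP in the gas phase that comes to 37.8 kcal/mol.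

Now keep the structures and swap the method. Keeping the structures of the saddle point and of the minima on both sides as B3LYP-D3(BJ)/def2-SVP gave them, the barrier in electronic energy above the reactant at its lowest located minimum in the gas phase is 33.6 kcal/mol at B3LYP-D3(BJ)/def2-SVP, 32.8 kcal/mol at B3LYP-D3(BJ)/def2-TZVP, 40.5 kcal/mol at M06-2X/6-31G(d), 39.7 kcal/mol at PBE0-D3(BJ)/def2-SVP and 40.4 kcal/mol at ωB97M-V/def2-TZVP. On the basis-set side, going from B3LYP-D3(BJ)/def2-SVP to B3LYP-D3(BJ)/def2-TZVP//B3LYP-D3(BJ)/def2-SVP, in electronic energy in the gas phase, moves the barrier, counted from the reactant at its lowest located minimum, by 0.8 kcal/mol, which counts as about the same. With another functional and another basis set, going from B3LYP-D3(BJ)/def2-SVP to M06-2X/6-31G(d)//B3LYP-D3(BJ)/def2-SVP, in electronic energy in the gas phase, raises the barrier, counted from the reactant at its lowest located minimum, by 6.9 kcal/mol. With another functional on the same basis set, going from B3LYP-D3(BJ)/def2-SVP to PBE0-D3(BJ)/def2-SVP//B3LYP-D3(BJ)/def2-SVP, in electronic energy in the gas phase, raises the barrier, counted from the reactant at its lowest located minimum, by 6.1 kcal/mol.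

That leaves where the step leads, the nitrile sulfide and carbon dioxide. The step has a 9.9 kcal/mol reaction energy in electronic energy between the minima at the two ends of the path at B3LYP-D3(BJ)/def2-SVP in the gas phase. It also has an 18.1 kcal/mol reaction energy in electronic energy between the minima at the two ends of the path at ωB97M-V/def2-TZVP//B3LYP-D3(BJ)/def2-SVP in the gas phase.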